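In `CC(C)[C:2](/[CH:4]=[CH:3]\[CH:5]=[CH:8]\C)=[C:9]=O>>CC(C)[C:2]1=[CH:4][CH:3]=[CH:5][C@@H:8](C)[C:9]1=O`, the groups at the reacting atoms can be read from the drawing: C8, at one end of the open chain, bears a methyl group and one hydrogen, and C9, at the other end, is the central carbon of the ketene unit, bonded to oxygen and to C2, which bears an isopropyl group. The step drawn here, read from left to right, is a six-electron ring closure of a dienylketene to a cyclohexa-2,4-dienone. The reactant is an open-chain molecule: C2 is joined by a double bond to C9 and by a single bond to C4; C4-C3 is a double bond, C3-C5 a single bond and C5-C8 a double bond. The product is a cyclic ketone with a six-membered carbon ring. The one new bond, C9-C8, joins the two chain ends. No bond is lost outright. C9-C2, C4-C3 and C5-C8 each drops to a single bond, while C2-C4 and C3-C5 each rises to a double bond. In the product the carbonyl carbon C9 stands between C2 and C8, and C8 is a stereocentre, drawn as one configuration. Electronic energies in the gas phase are used throughout; reaction energies are differences between the reactant and the product, each at its lowest located minimum; the two levels differ in how the energy is computed, not in the structures: the geometries are those of B3LYP-D3(BJ)/def2-SVP. This step's reaction energy reads -27.2 kcal/mol at B3LYP-D3(BJ)/def2-SVP and -23.4 kcal/mol at B3LYP-D3(BJ)/def2-TZVP: the reaction energy shifts by +3.8 kcal/mol. Over 127 counted steps of this class, the median shift is +3.3 kcal/mol and eight of ten fall between +2.5 kcal/mol and +4.2 kcal/mol; among those counted, this step lies inside that span. On a further step of the class, the class's rule gives that step's reaction energy at B3LYP-D3(BJ)/def2-TZVP as the one at B3LYP-D3(BJ)/def2-SVP plus 3.3 kcal/mol; 0.9 kcal/mol is the margin, that span's farthest reach from its median; such a margin covers the move from one level to the other and says nothing of the error left at the second. Worked on this step, -27.2 kcal/mol plus 3.3 kcal/mol makes -23.9 kcal/mol, against -23.4 kcal/mol at B3LYP-D3(BJ)/def2-TZVP; the difference, 0.5 kcal/mol, is inside the margin.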